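`C=C=[C:6]=[CH2:5].O=[CH:3][NH2:1]`

This case deserves a careful reading, and the structures come first. In the carbon chain, C5 is a methylene end joined by a double bond to C6. C6 carries a further double bond to the next carbon, and the chain runs on to a second methylene end. In the other partner, C3 carries a doubly bonded oxygen, the hydrogen H3 and the nitrogen N1, while N1 bears H1 and one further hydrogen. The reaction as drawn is `C=C=[C:6]=[CH2:5].O=[CH:3][NH2:1]>>C=C=[CH:6][CH3:5].O=[C:3]=[NH:1]`.

Both hydrogens change partners in this one step. H3-C6 and H1-C5 form, while C3-H3 and N1-H1 break. N1-C3 rises to a double bond and C5-C6 drops to a single bond, which leaves C5 as a methyl group on the chain. H1, N1, C3, H3, C6 and C5 make up a ring of six atoms at the transition state.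

From these structures alone, the forecaster thought the partner bearing C3 a poor source of hydrogen. It reasoned that saturating one double bond of the chain should relieve cumulation. The forecaster concluded that these two judgements would meet in one value for the barrier. The two hydrogens were expected to move out of step. The forecaster reasoned that H3 would lead as a hydride-like transfer to C6. It reasoned that H1 would then go as a proton to C5. The forecaster expected the stretching of N1-H1 to run ahead of the making of H1-C5. The forecaster assumed a roughly thermoneutral reaction, so the transition state should sit centrally. The forecaster concluded that the path would run in two stages through one transition state.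

Energies are given in electronic energy at B3LYP-D3(BJ)/def2-SVP in the gas phase, unless something else is named, and a barrier is counted from the complex of the two partners. By bond order is meant the Wiberg bond order in the IAO basis, by charge the IAO charge.

Where does the transition state lie? The transition state comes at 46% of the stretch of the path in which the bonds change. The blind forecast that the transition state would be central holds: judged by how far the bond changes have come, the transition state is central. The bonds to read at this saddle point are H3-C6, H1-C5, C3-H3 and N1-H1. At 46% of the stretch of the path in which the bonds change the electronic energy at B3LYP-D3(BJ)/def2-SVP in the gas phase is 46.7 kcal/mol above the complex of the two partners, with H3-C6 at 1.35 Å (bond order 0.44), H1-C5 at 1.45 Å (0.39), C3-H3 at 1.34 Å (0.44), N1-H1 at 1.24 Å (0.51).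

The climb to this saddle point is a barrier in electronic energy above the complex of the two partners at B3LYP-D3(BJ)/def2-SVP in the gas phase that comes to 46.7 kcal/mol. Right beside it stands a barrier in electronic energy above the complex of the two partners at ωB97M-V/def2-TZVP//B3LYP-D3(BJ)/def2-SVP in the gas phase that comes to 55.3 kcal/mol. For the height, the blind forecast of 38.0 kcal/mol for the barrier in electronic energy above the complex of the two partners at B3LYP-D3(BJ)/def2-SVP in the gas phase was 8.7 kcal/mol too low.

Do the bonds change together or one after the other? The blind forecast that the path would run in two stages does not hold: along the path the bonds change in one stage. For the transfer of H3, C3-H3 is half changed at 46% of the stretch of the path in which the bonds change, and H3-C6 is half changed at 47% of that stretch. For the transfer of H1, N1-H1 is half changed at 49% of that stretch, and H1-C5 is half changed at 49% of that stretch. The blind forecast that N1-H1 would change before H1-C5 along the path stays open: the calculation does not settle it.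

Then the bonds to look at are C3-H3 and N1-H1. At 100% of the stretch of the path in which the bonds change the electronic energy at B3LYP-D3(BJ)/def2-SVP in the gas phase is 3.6 kcal/mol above the complex of the two partners, with H3-C6 at 1.10 Å (bond order 0.86), H1-C5 at 1.10 Å (0.91), C3-H3 at 1.81 Å (0.05), N1-H1 at 1.89 Å (0.04). The point at 100% of that stretch is not the path's end: its energy stands 22.3 kcal/mol above the minimum at the product end of the path. The step has a reaction energy in electronic energy between the minima at the two ends of the path at B3LYP-D3(BJ)/def2-SVP in the gas phase that comes to -18.7 kcal/mol. At this level the step is more exothermic than the roughly thermoneutral reaction that the forecaster assumed.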